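In `c1ccc([N+:3](=[CH2:7])[O-:6])cc1.Clc1ccc([C:5]#[CH:1])cc1>>Clc1ccc([C:5]2=[CH:1][CH2:7][N:3](c3ccccc3)[O:6]2)cc1`, two bonds have to be made, C7-C1 and O6-C5, and no bond is drawn as broken. The step drawn here, read from left to right, is a 1,3-dipolar cycloaddition of a nitrone to an alkyne.

C7 is the methylene end of the nitrone, N3 carries the phenyl group and the formal positive charge, and O6 carries the formal negative charge. In the alkyne, C1 is the terminal carbon with its hydrogen, and C5 bears the chlorophenyl group. C7 joins C1 and O6 joins C5, so a ring of five atoms closes, made up of C5, C1, C7, N3 and O6. C7-N3, drawn double in the nitrone, drops to a single bond. C1-C5 is drawn triple in the alkyne and double in the ring. The formal charges are gone from the drawn product.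

The saddle point of this step and the minima on both sides were optimised at B3LYP-D3(BJ)/def2-SVP, and every other level discussed here is a single point on those geometries. At the saddle point the reacting atoms form a ring of five atoms. Two matters stay open. How high is the barrier to this ring closure, and how far does that number depend on the level at which the energy is taken? Here the level is B3LYP-D3(BJ)/def2-SVP in the gas phase, energies are told in electronic energy and a barrier is measured from the separated molecules, save where something else is named.

The shifts are the place to begin, with the barriers themselves held back for the moment. The dispersion term of the geometry's own level comes up at once: at B3LYP-D3(BJ)/def2-SVP, in electronic energy, the D3(BJ) dispersion term lowers the barrier, counted from the separated molecules, by 7.1 kcal/mol. Consider then a level with another basis set: from B3LYP-D3(BJ)/def2-SVP to B3LYP/6-31G(d)//B3LYP-D3(BJ)/def2-SVP the barrier, counted from the separated molecules, rises by 6.3 kcal/mol (this shift includes the effect of dropping the dispersion correction); both barriers are in electronic energy in the gas phase. The next level carries another functional and another basis set: from B3LYP-D3(BJ)/def2-SVP to PBE0-D3(BJ)/def2-TZVP//B3LYP-D3(BJ)/def2-SVP the barrier, counted from the separated molecules, rises by 2.4 kcal/mol; both barriers are in electronic energy in the gas phase. The last single point brings a third functional: from B3LYP-D3(BJ)/def2-SVP to M06-2X/6-311+G(d,p)//B3LYP-D3(BJ)/def2-SVP the barrier, counted from the separated molecules, rises by 5.0 kcal/mol; both barriers are in electronic energy in the gas phase.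

What, then, are the barriers themselves? For the step as optimised, the calculation gives a barrier that comes to 3.5 kcal/mol above the separated molecules, in electronic energy at B3LYP-D3(BJ)/def2-SVP in the gas phase. The first single point supplies a barrier that comes to 10.6 kcal/mol above the separated molecules, in electronic energy at B3LYP/def2-SVP//B3LYP-D3(BJ)/def2-SVP in the gas phase. Beside it stands a barrier that comes to 9.8 kcal/mol above the separated molecules, in electronic energy at B3LYP/6-31G(d)//B3LYP-D3(BJ)/def2-SVP in the gas phase. Then comes a barrier that comes to 5.9 kcal/mol above the separated molecules, in electronic energy at PBE0-D3(BJ)/def2-TZVP//B3LYP-D3(BJ)/def2-SVP in the gas phase. The series closes with a barrier that comes to 8.5 kcal/mol above the separated molecules, in electronic energy at M06-2X/6-311+G(d,p)//B3LYP-D3(BJ)/def2-SVP in the gas phase.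

A separate question concerns the whole step, from the two reactants to the ring. The geometry's own level assigns it a -55.6 kcal/mol reaction energy between the separate, relaxed molecules of the two sides, in electronic energy at B3LYP-D3(BJ)/def2-SVP in the gas phase. The first single point supplies a -49.8 kcal/mol reaction energy between the separate, relaxed molecules of the two sides, in electronic energy at B3LYP/def2-SVP//B3LYP-D3(BJ)/def2-SVP in the gas phase. Beside it stands a -49.7 kcal/mol reaction energy between the separate, relaxed molecules of the two sides, in electronic energy at B3LYP/6-31G(d)//B3LYP-D3(BJ)/def2-SVP in the gas phase. Then comes a -56.9 kcal/mol reaction energy between the separate, relaxed molecules of the two sides, in electronic energy at PBE0-D3(BJ)/def2-TZVP//B3LYP-D3(BJ)/def2-SVP in the gas phase. The series closes with a -53.1 kcal/mol reaction energy between the separate, relaxed molecules of the two sides, in electronic energy at M06-2X/6-311+G(d,p)//B3LYP-D3(BJ)/def2-SVP in the gas phase.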